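`O=[CH2:2].N[N:4]=[C:8]=O`

Student: If only the group on N4 is swapped from amino to hydroxy, what happens to the barrier and to the transition state?

Tutor: Start with the drawings. In both members formaldehyde, `O=[CH2:2]`, meets a cumulene: `N[N:4]=[C:8]=O` in the amino member and `O=[C:8]=[N:4]O` in the hydroxy member. The varied group sits directly on N4, an atom that takes on a new bond, and one atom away from C8. Three bonds change as drawn: N4-C2 forms, C8-H2 forms, and C2-H2 breaks. The four reacting atoms close a ring of four at the transition state, and the products are `NN(C=O)C=O` and `O=CN(O)C=O`.

From the structures alone, a forecaster reasoned that the amino group would feed electron density into N4 and the cumulene, which should help the attack on C2 but should make C8 a poorer taker of H2. The forecaster thought the hydroxy group would pull density away and should ease the hydrogen shift. It reasoned that the hydrogen shift would be the harder motion and should weigh heavier. The forecaster also pictured the hydroxyl hydrogen leaning on the formaldehyde oxygen, a contact that should help the transition state beyond the complex. The hydroxy member was therefore expected to have the easier climb, by a moderate margin.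

Now the energies, and a word on convention: barriers are counted from the complex of the two partners; unless something else is named they are given in electronic energy, in the gas phase, at ωB97M-V/def2-TZVP//B3LYP-D3(BJ)/def2-SVP. The calculation gives the answer to your question directly: the barrier in electronic energy above the complex of the two partners at ωB97M-V/def2-TZVP//B3LYP-D3(BJ)/def2-SVP in the gas phase of the hydroxy member lies 1.1 kcal/mol above that of the amino member. On the order of the two barriers: the blind forecast that the hydroxy member would have the lower barrier does not hold: the barrier in electronic energy above the complex of the two partners at ωB97M-V/def2-TZVP//B3LYP-D3(BJ)/def2-SVP in the gas phase for the hydroxy member, 45.3 kcal/mol, is higher than that for the amino member, 44.2 kcal/mol. On the size of the gap: the blind forecast of 3.0 kcal/mol for the gap by which the hydroxy member would lie below the other, both barriers taken in electronic energy above the complex of the two partners at ωB97M-V/def2-TZVP//B3LYP-D3(BJ)/def2-SVP in the gas phase, came out 4.1 kcal/mol too large.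

Next, the transition states, bond by bond. The group stands on N4. For the bond made there, the calculation finds that N4-C2 at the transition state of the amino member, 1.81 Å, is shorter than that bond at the transition state of the hydroxy member, 1.92 Å. For the hydrogen leaving C2, C2-H2 at the transition state of the amino member, 1.29 Å, is shorter than that bond at the transition state of the hydroxy member, 1.34 Å. For its arrival at C8, C8-H2 at the transition state of the amino member, 1.57 Å, is longer than that bond at the transition state of the hydroxy member, 1.45 Å.

To speak of progress we need a definition: by bond order is meant the Wiberg bond order in the IAO basis, at B3LYP-D3(BJ)/def2-SVP. By that yardstick the transition state is early in both members, and the two members are about the same in the mean share of their change in bond order that the three forming and breaking bonds have made and the synchronicity, all at the transition state. Within one member, at the transition state of the hydroxy member, C8-H2 and N4-C2 are about equally far along. As for where the step ends, the reaction energy in electronic energy between the minima at the two ends of the path at ωB97M-V/def2-TZVP//B3LYP-D3(BJ)/def2-SVP in the gas phase for the amino member, -27.3 kcal/mol, is higher than that for the hydroxy member, -32.6 kcal/mol.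

Which distance at the transition state goes with the barrier in this pair?

In this pair the lower barrier in electronic energy above the complex of the two partners at ωB97M-V/def2-TZVP//B3LYP-D3(BJ)/def2-SVP in the gas phase goes with the longer C8-H2 distance at the transition state.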